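Take the reaction as drawn, `C[CH2:4][OH:8].C[C:6](CC1CCC1)=[O:7]>>C[CH:4]=[O:8].C[C@H:6](CC1CCC1)[OH:7]`, and ask what stands at each reacting atom. C4 carries a methyl group, the hydroxyl oxygen O8, the hydrogen H4 and a second hydrogen. C6 is a carbonyl carbon, with a methyl group, a methylene group and the oxygen O7. That methylene group leads on to a ring of four carbons. The drawing asks for two bonds to form, H4-C6 and H8-O7, and two to break, H4-C4 and O8-H8. C4-O8 rises to a double bond and C6-O7 drops to a single bond.

The step drawn here, read from left to right, is an uncatalysed transfer of two hydrogens from an alcohol to a carbonyl group.

The saddle point and the minima on both sides were optimised at B3LYP-D3(BJ)/def2-SVP for the gas phase, and every other level named below is a single point on those geometries. What has to be known? How high is the barrier at that level, what does each other level give, and how large is each shift?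

Energies are given in electronic energy at B3LYP-D3(BJ)/def2-SVP in the gas phase and a barrier is counted from the separated molecules, unless something else is named. The number to test is a 22.2 kcal/mol barrier in electronic energy above the separated molecules at B3LYP-D3(BJ)/def2-SVP in the gas phase. A barrier is always a barrier at some level, so what does the next level give? With the basis set of the geometry's own level kept, the calculation gives a 27.8 kcal/mol barrier in electronic energy above the separated molecules at B3LYP/def2-SVP//B3LYP-D3(BJ)/def2-SVP in the gas phase. A change of basis set alone brings a 25.4 kcal/mol barrier in electronic energy above the separated molecules at B3LYP-D3(BJ)/6-31G(d)//B3LYP-D3(BJ)/def2-SVP in the gas phase. Back on the basis set of the geometry's own level, a different functional brings a 20.2 kcal/mol barrier in electronic energy above the separated molecules at PBE0-D3(BJ)/def2-SVP//B3LYP-D3(BJ)/def2-SVP in the gas phase. The remaining level changes both functional and basis set, and it gives a 29.6 kcal/mol barrier in electronic energy above the separated molecules at ωB97X-D/6-311+G(d,p)//B3LYP-D3(BJ)/def2-SVP in the gas phase.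

How do the two sides of the step compare in energy? The geometry's own level assigns a reaction energy that comes to 3.5 kcal/mol in electronic energy between the separate, relaxed molecules of the two sides at B3LYP-D3(BJ)/def2-SVP in the gas phase. The sequence of levels continues with a reaction energy that comes to 4.1 kcal/mol in electronic energy between the separate, relaxed molecules of the two sides at B3LYP/def2-SVP//B3LYP-D3(BJ)/def2-SVP in the gas phase. Next comes a reaction energy that comes to 4.2 kcal/mol in electronic energy between the separate, relaxed molecules of the two sides at B3LYP-D3(BJ)/6-31G(d)//B3LYP-D3(BJ)/def2-SVP in the gas phase. Then stands a reaction energy that comes to 3.9 kcal/mol in electronic energy between the separate, relaxed molecules of the two sides at PBE0-D3(BJ)/def2-SVP//B3LYP-D3(BJ)/def2-SVP in the gas phase. The sequence closes with a reaction energy that comes to 4.3 kcal/mol in electronic energy between the separate, relaxed molecules of the two sides at ωB97X-D/6-311+G(d,p)//B3LYP-D3(BJ)/def2-SVP in the gas phase.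

Only now comes the question of size: how far does each barrier stand from the one at the geometry's own level? Taking the levels in the order used above, from B3LYP-D3(BJ)/def2-SVP to B3LYP/def2-SVP//B3LYP-D3(BJ)/def2-SVP the barrier, counted from the separated molecules, rises by 5.6 kcal/mol; both barriers are in electronic energy in the gas phase. For the change of basis set, from B3LYP-D3(BJ)/def2-SVP to B3LYP-D3(BJ)/6-31G(d)//B3LYP-D3(BJ)/def2-SVP the barrier, counted from the separated molecules, rises by 3.2 kcal/mol; both barriers are in electronic energy in the gas phase. Next in the sequence, from B3LYP-D3(BJ)/def2-SVP to PBE0-D3(BJ)/def2-SVP//B3LYP-D3(BJ)/def2-SVP the barrier, counted from the separated molecules, falls by 2.0 kcal/mol; both barriers are in electronic energy in the gas phase. Finally, from B3LYP-D3(BJ)/def2-SVP to ωB97X-D/6-311+G(d,p)//B3LYP-D3(BJ)/def2-SVP the barrier, counted from the separated molecules, rises by 7.4 kcal/mol; both barriers are in electronic energy in the gas phase.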